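Put yourself where the forecaster stood. It had the structures, the bonds that change, the level and the medium in front of it, and it had no number from the calculation. You start from the same place. Here is the step as drawn: `[H]/N=[CH:8]/[C:6](C)(N)[CH:1](C)[OH:2]>>[H]/N=[CH:8]/[CH:1](C)[C:6](C)(N)[OH:2]`.

What can you read off it? On the left, C6 carries a methyl group, an amino group, the imine carbon C8 and C1, while C1 carries a methyl group and the hydroxyl oxygen O2. On the right, C8 is bonded to C1 and O2 is bonded to C6, and the methyl and amino groups stay where they were. Four bonds change: C1-C8 forms, C6-O2 forms, C6-C8 breaks and C1-O2 breaks. The reacting atoms form a ring of four atoms at the transition state, and the two groups trade places between C1 and C6.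

How hard should that be? The forecaster pictured both migrating groups bridging the two carbons at once. It reasoned that breaking two strong bonds at once should be expensive without a charged nucleophile or leaving group. The forecaster expected some relief from the lone pair on the amino nitrogen. The imine pi system should also accept some density while its carbon bridges. The forecaster concluded that these two groups would lower the cost somewhat.

And what shape should the saddle point have? The forecaster assumed a small driving force. It inferred that the transition state should be close to symmetric and central. Both forming bonds would be stretched part of the way. The carbon-oxygen bond should be the shorter of the two because oxygen is smaller.

Now to the calculation, with one convention to fix: unless something else is named, an energy here is an electronic energy at ωB97M-V/def2-TZVP on geometries from B3LYP-D3(BJ)/def2-SVP in the gas phase, and a barrier is counted from the minimum at the reactant end of the path. How high is the climb? The calculation arrives at a barrier in electronic energy above the minimum at the reactant end of the path at ωB97M-V/def2-TZVP//B3LYP-D3(BJ)/def2-SVP in the gas phase that comes to 92.4 kcal/mol. The blind forecast of 52.0 kcal/mol for the barrier in electronic energy above the minimum at the reactant end of the path at ωB97M-V/def2-TZVP//B3LYP-D3(BJ)/def2-SVP in the gas phase lies 40.4 kcal/mol under the calculated value. The step as a whole carries a reaction energy of -6.0 kcal/mol in electronic energy between the minima at the two ends of the path at ωB97M-V/def2-TZVP//B3LYP-D3(BJ)/def2-SVP in the gas phase.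

Next, take the new carbon-carbon bond. The product holds a C1-C8 distance of 1.51 Å at the product end of the path, and the optimised saddle point has a C1-C8 distance of 2.05 Å at the transition state. The forecast of 2.05 Å for C1-C8 is exactly the calculated value and counts as a hit.

What about the new bond to oxygen? The product holds a C6-O2 distance of 1.44 Å at the product end of the path, and the saddle point has a C6-O2 distance of 2.31 Å at the transition state. The forecast of 1.95 Å for C6-O2 is 0.36 Å shorter than the calculated value.

Then there are the two bonds being given up. The reactant has a C6-C8 distance of 1.52 Å at the reactant end of the path and a C1-O2 distance of 1.42 Å. The saddle point has a C6-C8 distance of 2.28 Å at the transition state and a C1-O2 distance of 2.01 Å.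

Look now at what moves as the system crosses the top. The saddle point has a single imaginary frequency of 812i cm-1. You will see that C1-C8 makes up 42% of the stretching of the four forming and breaking bonds in the imaginary mode, and C1-O2 makes up 38% of the stretching of the four forming and breaking bonds in the imaginary mode. The remainder is shared out too: C6-C8 makes up 12% of the stretching of the four forming and breaking bonds in the imaginary mode, and C6-O2 makes up 8% of the stretching of the four forming and breaking bonds in the imaginary mode.

How far has each bond come? For that you need a second convention: charges are IAO charges and bond orders are Wiberg bond orders in the IAO basis, at B3LYP-D3(BJ)/def2-SVP. The forming pair shows a bond order of 0.40 for C1-C8 at the transition state and a bond order of 0.12 for C6-O2. The breaking pair shows a bond order of 0.19 for C6-C8 and a bond order of 0.32 for C1-O2. Put on a common scale, C1-C8 stands at 40% of its change in bond order, and C6-O2 stands at 10% of its change in bond order. For the breaking pair, C6-C8 stands at 80% of its change in bond order, and C1-O2 stands at 69% of its change in bond order. The saddle point is less symmetric than the forecaster expected, with C1-C8 further along than C6-O2.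

You can also follow the oxygen and the imine carbon. The reactant has O2 with a charge of -0.54 e at the reactant end of the path and C8 with a charge of 0.05 e. The saddle point has O2 with a charge of -0.83 e at the transition state and C8 with a charge of -0.08 e.

Which bonds move sooner? Along the path C6-C8 changes before C6-O2, and along the path C1-O2 changes before C6-O2. The path has a single stage. On average the four forming and breaking bonds stand at 50% of their change in bond order at the transition state. The blind forecast that the transition state would be central holds: the saddle point is central.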